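Look with the forecaster at `Br[C:2]([CH:1]=[CH2:3])=[CH2:5].O=C/[CH:7]=[CH:9]/c1ccco1>>O=C[C@@H:7]1[CH2:5][C:2](Br)=[CH:1][CH2:3][C@H:9]1c1ccco1`. What comes to its mind first? To the forecaster the conjugated aldehyde should lower the unoccupied orbital of the alkene and should make C9 the most electrophilic site. The forecaster reasoned that the furan ring on C9 would push electron density back into the alkene and damp that activation. It judged that the bromine on C2 would perturb its molecule only mildly. It expected the orientation drawn here to be the less polar and less favoured one. And the height of the climb? The forecaster thought that both molecules would be somewhat deactivated and that conjugation with the furan ring would stabilise the starting alkene, so it expected the barrier to be raised accordingly. What about the new bonds? The bond to C9 should be the shorter of the two, and the bond to C7 should be the longer. It thought the furan ring would keep C3-C9 from becoming very short. The forecaster expected a central transition state.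

Now go back to the drawing and read it atom by atom. As drawn, from left to right, this step is a Diels-Alder reaction. Partner A is `[CH2:3]=[CH:1][C:2](=[CH2:5])Br`, which bears C1, C2, C3 and C5, and partner B is `O=C/[CH:7]=[CH:9]/c1ccco1`, which bears C7 and C9. C2 carries the bromine, C7 the formyl group and C9 the furan ring. Two bonds form, C3-C9 and C5-C7. C1-C2 rises to a double bond, while C3-C1, C2-C5 and C9-C7 each drop to a single bond. The product holds a six-membered carbon ring, with the bromine still on C2.

What does the saddle point look like? The calculation locates it with a single imaginary frequency of 476i cm-1, and the path has a single stage. Which atoms move in that mode? Of the stretching of the two forming bonds in the imaginary mode, C3-C9 makes up 53%, and of the stretching of the two forming bonds in the imaginary mode, C5-C7 makes up 47%. Now the geometry, one bond at a time. The optimised structure has C3-C9 at 2.21 Å at the transition state. The forecast of 2.18 Å for C3-C9 is 0.03 Å shorter than the calculated value and counts as a hit. And the other new bond? Here the same structure has C5-C7 at 2.25 Å. The forecast of 2.38 Å for C5-C7 is 0.13 Å longer than the calculated value and counts as a hit. For scale, look at the product, which has C3-C9 at 1.54 Å at the product end of the path and C5-C7 at 1.54 Å.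

Lengths are one measure; how far along are these bonds by a second one? The bond orders are of Wiberg's kind, in the IAO basis and the charges are IAO charges, at B3LYP-D3(BJ)/def2-SVP. The calculation finds a C3-C9 bond order of 0.38 at the transition state and a C5-C7 bond order of 0.35. Within partner A, the saddle point has a C1-C2 bond order of 1.37, a C3-C1 bond order of 1.48 and a C2-C5 bond order of 1.46. Partner B, for its part, shows a C9-C7 bond order of 1.36. Put those forming bonds on a percentage scale: C3-C9 has made 38% of its change in bond order, and C5-C7 has made 36% of its change in bond order. On average the two forming bonds stand at 37% of their change in bond order. The blind forecast that the transition state would be central does not hold: the saddle point is early.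

So what does all this cost? Barriers are counted from the separated molecules; unless something else is named they are given in electronic energy, in the gas phase, at PBE0-D3(BJ)/def2-TZVP//B3LYP-D3(BJ)/def2-SVP. Where does the step end up? The balance of the whole step is a -42.2 kcal/mol reaction energy in electronic energy between the separate, relaxed molecules of the two sides at PBE0-D3(BJ)/def2-TZVP//B3LYP-D3(BJ)/def2-SVP in the gas phase. Which pair of frontier orbitals lies closer? The gap from the HOMO of partner A to the LUMO of partner B at B3LYP-D3(BJ)/def2-SVP, 4.4 eV, is smaller than the gap from the HOMO of partner B to the LUMO of partner A at B3LYP-D3(BJ)/def2-SVP, 5.0 eV. Across the forming bonds, partner A has given up 0.08 e of charge at the transition state, and partner B has taken up 0.08 e of charge at the transition state. Next, you bend each molecule into its saddle-point shape and pay for it separately. Partner A asks for 21.9 kcal/mol of electronic energy to distort partner A into its transition-state shape at B3LYP-D3(BJ)/def2-SVP in the gas phase. Partner B asks for 12.0 kcal/mol of electronic energy to distort partner B into its transition-state shape at B3LYP-D3(BJ)/def2-SVP in the gas phase. Set against those two bills you have an electronic interaction energy of -20.0 kcal/mol between the two distorted partners at the transition state at B3LYP-D3(BJ)/def2-SVP in the gas phase. The 21.9 kcal/mol of electronic energy to distort partner A, the 12.0 kcal/mol of electronic energy to distort partner B and the electronic interaction energy of -20.0 kcal/mol between them add up to the barrier of 13.9 kcal/mol in electronic energy above the separated molecules at B3LYP-D3(BJ)/def2-SVP in the gas phase. Finally, how high is the climb on the reference footing? The calculation gives a barrier of 15.5 kcal/mol in electronic energy above the separated molecules at PBE0-D3(BJ)/def2-TZVP//B3LYP-D3(BJ)/def2-SVP in the gas phase. The blind forecast of 19.5 kcal/mol for the barrier in electronic energy above the separated molecules at PBE0-D3(BJ)/def2-TZVP//B3LYP-D3(BJ)/def2-SVP in the gas phase lies 4.0 kcal/mol over the calculated value.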